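We start with what stands on the board, `C[B:7](C)[C@H:5]1[CH:2]=[CH:9][CH:4]=[C:3]1c1ccncc1`. The ring has five carbons, and C5 is its one saturated carbon. C5 carries a hydrogen and the dimethylboryl group, with boron labelled B7. Its two ring neighbours are C3 and C2. C3 carries the pyridyl group, joined through the carbon opposite the ring nitrogen, and C2 carries a hydrogen. The ring double bonds lie between C3 and C4 and between C2 and C9.

B7 can step across to either neighbour of C5, and that is our fork. We call one route the shift onto the substituted carbon: `C[B:7](C)[C@H:5]1[CH:2]=[CH:9][CH:4]=[C:3]1c1ccncc1>>C[B:7](C)[C@@:3]1(c2ccncc2)[CH:5]=[CH:2][CH:9]=[CH:4]1`. Here B7-C3 forms and B7-C5 breaks. C5-C2 rises to a double bond and C4-C9 rises to a double bond, while C3-C4 drops to a single bond and C9-C2 drops to a single bond. C3 ends up carrying both boron and the pyridyl group, in `CB(C)C1(c2ccncc2)C=CC=C1`.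

The other route we call the shift away from the group: `C[B:7](C)[C@H:5]1[CH:2]=[CH:9][CH:4]=[C:3]1c1ccncc1>>C[B:7](C)[C@@H:2]1[CH:5]=[C:3](c2ccncc2)[CH:4]=[CH:9]1`. Here B7-C2 forms and B7-C5 breaks. C5-C3 rises to a double bond and C9-C4 rises to a double bond, while C2-C9 drops to a single bond and C4-C3 drops to a single bond. C2 ends up carrying boron and a hydrogen, in `CB(C)[C@H]1C=CC(c2ccncc2)=C1`.

Both routes break the bond to C5, and they differ in the carbon that receives boron. What do the two saddle points look like? How high is each barrier over the common reactant? Which route does the calculation put in front, and by how much?

We take the substituted carbon first. The optimised structure has B7-C3 at 1.77 Å and B7-C5 at 1.87 Å at the transition state of the shift onto the substituted carbon path. Bond orders are Wiberg bond orders in the IAO basis, at B3LYP-D3(BJ)/def2-SVP. On that measure, B7-C3 has covered 69% of the way to its product bond order at the transition state of the shift onto the substituted carbon path, and B7-C5 has covered 61% of the way to its product bond order.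

Now we move over to the other neighbour of C5. The optimised structure there has B7-C2 at 1.76 Å and B7-C5 at 1.82 Å at the transition state of the shift away from the group path. On the same measure, B7-C2 has covered 61% of the way to its product bond order, and B7-C5 has covered 53% of the way to its product bond order.

Next we turn to the energies. Barriers are counted from the reactant at its lowest located minimum; unless something else is named they are given in electronic energy, in the gas phase, at ωB97M-V/def2-TZVP//B3LYP-D3(BJ)/def2-SVP. The calculation gives the first route a barrier on the shift onto the substituted carbon path of 9.6 kcal/mol in electronic energy above the reactant at its lowest located minimum at B3LYP-D3(BJ)/def2-SVP in the gas phase. The second route shows a barrier on the shift away from the group path of 5.3 kcal/mol in electronic energy above the reactant at its lowest located minimum at B3LYP-D3(BJ)/def2-SVP in the gas phase.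

Now for the verdict on our fork. The shift away from the group path is favoured over the shift onto the substituted carbon path, of the paths computed. Going from the shift onto the substituted carbon path to the shift away from the group path lowers the barrier in electronic energy above the reactant at its lowest located minimum at ωB97M-V/def2-TZVP//B3LYP-D3(BJ)/def2-SVP in the gas phase by 3.2 kcal/mol, from 7.4 kcal/mol to 4.2 kcal/mol.

We look next at the two products. In the calculation, the reaction energy in electronic energy between the separate, relaxed molecules of the two sides at ωB97M-V/def2-TZVP//B3LYP-D3(BJ)/def2-SVP in the gas phase on the shift onto the substituted carbon path, 5.6 kcal/mol, is higher than that on the shift away from the group path, 1.8 kcal/mol.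

In what do the two saddle points differ? We begin with the bond that both routes break: B7-C5 at the transition state of the shift away from the group path, 1.82 Å, is shorter than that bond at the transition state of the shift onto the substituted carbon path, 1.87 Å. We ask the same of its bond order, and the share of its change in bond order that B7-C5 has made at the transition state of the shift onto the substituted carbon path, 61%, is larger than that at the transition state of the shift away from the group path, 53%. As for the place of each saddle point along its route, the transition state of the shift onto the substituted carbon path is late, and the transition state of the shift away from the group path is central.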